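`[H]/[N:2]=[C:9](\C(N)=O)[CH:5](N)[OH:3]`

Reading the drawing first: C9 bears a carboxamide group and a double bond to N2, whose other substituent is a hydrogen, and right next to it C5 bears an amino group, a hydrogen and the hydroxyl oxygen O3. One molecule goes in and one comes out: `[H]/[N:2]=[C:9](\C(N)=O)[CH:5](N)[OH:3]>>NC(=O)[C:9]1([OH:3])[NH:2][CH:5]1N`. What changes in this step is this: a carbon-nitrogen bond forms, a carbon-oxygen bond forms, a carbon-oxygen bond breaks and a carbon-nitrogen double bond becomes a single bond; the class of this step holds steps that start from one molecule, taken from a public data set and computed anew, that share one pattern of such changes with it. The sorting looks at the changing bonds and at which of them share an atom, at nothing beyond in the molecule; the members hold up to 9 non-hydrogen atoms.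

The reactant is an open chain with an imine unit across C9 and N2, and C5 is directly bonded to C9. That puts one nitrogen and one oxygen within reach of both carbons: O3 is one bond from C5 and two from C9, while N2 is one bond from C9 and two from C5. Two bonds form, C5-N2 and C9-O3. C5-O3 breaks, and C9-N2 drops to a single bond. O3 passes with its hydrogen from C5 to C9. At the saddle point the reacting atoms form a ring of four atoms. The product is an aziridine, with a new three-membered ring of C9, N2 and C5. In it C9 bears the hydroxyl group and the carboxamide group, N2 bears a hydrogen, and C5 bears the amino group and a hydrogen.

Barriers from the minimum at the reactant end of the path, in electronic energy, in the gas phase, on geometries optimised at B3LYP-D3(BJ)/def2-SVP. This step's barrier is 51.3 kcal/mol at M06-2X/def2-TZVP and 48.9 kcal/mol at ωB97M-V/def2-TZVP: it moves by -2.4 kcal/mol. The 74 steps of its class computed alike show -2.6 kcal/mol in the median for that change, eight of ten between -3.7 kcal/mol and -1.8 kcal/mol: this step lies inside that span. For a next step of this class computed alike, add the class's median to its barrier at M06-2X/def2-TZVP and allow 1.1 kcal/mol either way for the barrier at ωB97M-V/def2-TZVP: eight of ten or more of the counted steps lay inside. This step's own barriers, 51.3 kcal/mol at M06-2X/def2-TZVP and 48.9 kcal/mol at ωB97M-V/def2-TZVP, differ by 2.4 kcal/mol; with the median added the sum reads 48.7 kcal/mol and misses by 0.2 kcal/mol: within the allowance. This step is itself among the 74 steps counted.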